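The bonds to be made and broken can be read from the drawn step `C/[CH:1]=[CH:7]/[CH-:5][N+:9]#[C:2]c1ccc([N+](=O)[O-])cc1>>C[C@@H:1]1[CH:7]=[CH:5][N:9]=[C:2]1c1ccc([N+](=O)[O-])cc1`. C2-C1 is the one new bond, and no bond breaks. The five atoms C1, C7, C5, N9 and C2 form an open chain in the reactant, with C1 and C2 at its two ends. C1 carries the methyl group, and C2 carries the nitrophenyl ring. C7-C1 drops to a single bond, and C5-C7 rises to a double bond. C2-N9 is drawn triple on the left and double on the right. The formal negative charge on C5 and the formal positive charge on N9 are both gone from the drawn product. That product carries a five-membered ring.

The step drawn here, read from left to right, is a 1,5-electrocyclisation of a C-vinyl nitrile ylide.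

How high is the saddle point between these two structures? What becomes of that number as the kind of energy changes? For the energies that follow, unless the sentence names something else, read every energy as electronic energy at ωB97M-V/def2-TZVP on geometries from B3LYP-D3(BJ)/def2-SVP in the gas phase and every barrier as measured from the reactant at its lowest located minimum. For the bare electronic energy, the calculation finds a barrier of 8.5 kcal/mol in electronic energy above the reactant at its lowest located minimum at ωB97M-V/def2-TZVP//B3LYP-D3(BJ)/def2-SVP in the gas phase. With zero-point energy included, the saddle point has a barrier of 8.4 kcal/mol in electronic energy with zero-point energy above the reactant at its lowest located minimum at ωB97M-V/def2-TZVP//B3LYP-D3(BJ)/def2-SVP in the gas phase. At B3LYP-D3(BJ)/def2-SVP in the gas phase, electronic energy with zero-point energy in place of electronic energy moves the barrier, counted from the reactant at its lowest located minimum, by 0.1 kcal/mol: the two values count as about the same.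

The next kind is enthalpy. The enthalpy of activation is the heat content of the saddle point minus that of the reactant, taken at constant pressure, with zero-point and thermal terms included. For this step the computed value is a barrier of 7.6 kcal/mol in enthalpy above the reactant at its lowest located minimum at ωB97M-V/def2-TZVP//B3LYP-D3(BJ)/def2-SVP in the gas phase. At B3LYP-D3(BJ)/def2-SVP in the gas phase, enthalpy in place of electronic energy moves the barrier, counted from the reactant at its lowest located minimum, by 0.9 kcal/mol: the two values count as about the same.

Free energy in its harmonic form comes to a barrier of 10.5 kcal/mol in free energy (harmonic, 1 atm) above the reactant at its lowest located minimum at ωB97M-V/def2-TZVP//B3LYP-D3(BJ)/def2-SVP in the gas phase. At B3LYP-D3(BJ)/def2-SVP in the gas phase, free energy (harmonic, 1 atm) in place of electronic energy raises the barrier, counted from the reactant at its lowest located minimum, by 2.0 kcal/mol. Treating the low modes by Grimme's scheme gives a barrier of 9.7 kcal/mol in free energy (low modes after Grimme, 1 atm) above the reactant at its lowest located minimum at ωB97M-V/def2-TZVP//B3LYP-D3(BJ)/def2-SVP in the gas phase. At B3LYP-D3(BJ)/def2-SVP in the gas phase, free energy (low modes after Grimme, 1 atm) in place of electronic energy raises the barrier, counted from the reactant at its lowest located minimum, by 1.2 kcal/mol.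

The standard state is the last setting to change. With harmonic modes, the calculation arrives at a barrier of 10.5 kcal/mol in free energy (harmonic, 1 M) above the reactant at its lowest located minimum at ωB97M-V/def2-TZVP//B3LYP-D3(BJ)/def2-SVP in the gas phase. With the Grimme treatment, the saddle point stands at a barrier of 9.7 kcal/mol in free energy (low modes after Grimme, 1 M) above the reactant at its lowest located minimum at ωB97M-V/def2-TZVP//B3LYP-D3(BJ)/def2-SVP in the gas phase.

The path ends at the ring `C[C@@H]1C=CN=C1c1ccc([N+](=O)[O-])cc1`. The step has a -50.9 kcal/mol reaction energy in electronic energy between the minima at the two ends of the path at ωB97M-V/def2-TZVP//B3LYP-D3(BJ)/def2-SVP in the gas phase. The calculation also gives a -40.1 kcal/mol reaction energy in electronic energy between the minima at the two ends of the path at B3LYP-D3(BJ)/def2-SVP in the gas phase.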